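`C1C[N+:2]([O-:8])=[CH:7]C1.C[C:1](C(F)(F)F)=[CH2:3]`

What does putting a trifluoromethyl group in place of a methoxy group on C1 of the alkene do to the barrier of this ring closure?

Let us start from the drawings, because everything else hangs on them. The trifluoromethyl member is `C1C[N+:2]([O-:8])=[CH:7]C1.C[C:1](C(F)(F)F)=[CH2:3]>>C[C@:1]1(C(F)(F)F)[C@H:7]2CCC[N:2]2[O:8][CH2:3]1`, and the methoxy member is `C1C[N+:2]([O-:8])=[CH:7]C1.CO[C:1](C)=[CH2:3]>>CO[C@@:1]1(C)[C@H:7]2CCC[N:2]2[O:8][CH2:3]1`.

Read the labels with me. The dipole is identical in the two reactions: C7 is double-bonded to N2, and N2 carries O8. The alkene has a methylene end, C3, and a substituted end, C1. C1 carries a methyl group and the group we have changed. Two bonds form, C7-C1 and O8-C3. C7-N2 drops to a single bond, and so does C1-C3. The changed group therefore stands directly on an atom that gains a bond, and C3, the other alkene atom, is its neighbour.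

That leaves several open questions. How high is each barrier? What differs between the two transition states, where the reacting atoms form a ring of five atoms and the shape is exo in each member? Where does each path end?

Before any numbers, a word on the energies: unless something else is named, an energy here is an electronic energy at ωB97M-V/def2-TZVP on geometries from B3LYP-D3(BJ)/def2-SVP in the gas phase and a barrier is counted from the separated molecules. Now to your question. In the calculation, from the methoxy member to the trifluoromethyl member the barrier in electronic energy above the separated molecules at ωB97M-V/def2-TZVP//B3LYP-D3(BJ)/def2-SVP in the gas phase goes down by 9.7 kcal/mol, from 20.6 kcal/mol to 10.9 kcal/mol.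

Next we look inside the two transition states. When I speak of how far a bond has come, by bond order is meant the Wiberg bond order in the IAO basis, at B3LYP-D3(BJ)/def2-SVP. Along the path, the transition state is central in both members.

Take the bonds one at a time. The changed group stands on C1, the atom that C7 is attacking. How long is the forming C7-C1 bond in each member? The optimised structures settle that: C7-C1 at the transition state of the methoxy member, 2.15 Å, is shorter than that bond at the transition state of the trifluoromethyl member, 2.23 Å. And how far has this bond come? The computed bond orders answer: the share of its change in bond order that C7-C1 has made at the transition state of the methoxy member, 43%, and that at the transition state of the trifluoromethyl member, 39%, are about the same.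

Now turn to the neighbouring alkene atom, C3, where O8 closes the ring. What is the length of O8-C3 in each member? Here the optimised structures give this comparison: O8-C3 at the transition state of the trifluoromethyl member, 1.93 Å, is shorter than that bond at the transition state of the methoxy member, 2.04 Å. For its progress, take one member at a time: O8-C3 has made 42% of its change in bond order at the transition state of the methoxy member, and O8-C3 has made 47% of its change in bond order at the transition state of the trifluoromethyl member.

Where does each path end? Both end in the ring with O8 bonded to C3 and C7 bonded to C1. For these computed products, the reaction energy in electronic energy between the separate, relaxed molecules of the two sides at ωB97M-V/def2-TZVP//B3LYP-D3(BJ)/def2-SVP in the gas phase for the methoxy member, -24.9 kcal/mol, is higher than that for the trifluoromethyl member, -31.2 kcal/mol.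

And the O8-C3 distance at the transition state: does it go along with the barrier here?

In this pair the lower barrier in electronic energy above the separated molecules at ωB97M-V/def2-TZVP//B3LYP-D3(BJ)/def2-SVP in the gas phase goes with the shorter O8-C3 distance at the transition state. Endo and exo go by the alkene's methyl group here, and not by its trifluoromethyl or ether group.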